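Which groups sit on the atoms that react? The step as drawn is `CC(=O)O[C:5]1=[C:2](C(C)(C)C)[O:7][C:1](=[O:3])[C:6]1=O>>CC(=O)O[C:5]([C:2](C(C)(C)C)=[O:7])=[C:6]=O.[C-:1]#[O+:3]`.

The step drawn here, read from left to right, is a loss of carbon monoxide from a furan-2,3-dione to an alpha-oxoketene.

What does the reactant carry? `CC(=O)O[C:5]1=[C:2](C(C)(C)C)[O:7][C:1](=[O:3])[C:6]1=O` is a five-membered ring of four carbons and one oxygen. C5 bears the acetoxy group through its ester oxygen, C2 bears the tert-butyl group, and a double bond joins C5 and C2. O7 links C2 to C1. C1 is a carbonyl carbon with O3 as its oxygen. C6, also a carbonyl carbon, stands between C1 and C5. None of the ring atoms carries a hydrogen.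

Which atoms leave? C1 and O3 depart as one unit, `[C-:1]#[O+:3]`. O7-C1 breaks and C1-C6 breaks, and these are the two bonds of C1 to its ring neighbours. C1-O3 rises to a triple bond, with a formal negative charge on C1 and a formal positive charge on O3.

What is drawn in the open-chain product? `CC(=O)O[C:5](=[C:6]=O)[C:2](=[O:7])C(C)(C)C` has no ring. O7-C2 rises to a double bond, and C2 is then a ketone carbon. C5-C2 drops to a single bond. C6-C5 rises to a double bond, and C6 is then the central carbon of the ketene unit, with a double bond to C5 and a double bond to its own oxygen.

The structures are the gas-phase ones throughout, and a solvent model is laid on them in single-point calculations; every barrier here is an electronic energy at B3LYP-D3(BJ)/def2-SVP; barriers are heights above the reactant at its lowest located minimum. In the gas phase this step's barrier is 34.0 kcal/mol; in a conductor-like polarizable continuum model of toluene it is 35.6 kcal/mol: a change of +1.6 kcal/mol. Taking the 368 counted steps of the class together, the median shift of the barrier is +1.7 kcal/mol; eight of ten lie between +0.9 kcal/mol and +2.0 kcal/mol; this step, itself counted, lies within that span. Should a further step of the class come up, the barrier in the gas phase plus 1.7 kcal/mol serves as the estimate of the one in the conductor-like model of toluene; the margin on that is 0.8 kcal/mol, the farthest that the span runs from its median; the margin is as wide as the shift scatters in the class and says nothing of a model's accuracy. For the step at hand, 34.0 kcal/mol plus 1.7 kcal/mol gives 35.7 kcal/mol; in the conductor-like model of toluene the calculation finds 35.6 kcal/mol; the gap, 0.1 kcal/mol, lies inside the margin; had nothing been added, 1.6 kcal/mol would lie between the two.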